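`F[C:4]([CH:8]=[CH2:2])=[CH2:6].CC/[CH:5]=[CH:9]/C=O`

Two carbon-carbon bonds have to be made. C2-C5 forms between one methylene end of the diene and one alkene carbon of its partner, and C6-C9 forms between the other methylene end and the other alkene carbon. Three drawn double bonds change in the same step: C2-C8 drops to a single bond, C4-C6 drops to a single bond, and C5-C9 drops to a single bond. C8-C4, the single bond between the two double bonds of the diene, rises to a double bond. The diene is `F[C:4]([CH:8]=[CH2:2])=[CH2:6]`, a chain of four carbons, C2, C8, C4 and C6. Its one substituent is a fluorine atom on the inner carbon C4, and the other inner carbon, C8, carries a hydrogen. The alkene is `CC/[CH:5]=[CH:9]/C=O`, an aldehyde of five carbons. C5 carries an ethyl group and a hydrogen, C9 carries the aldehyde group and a hydrogen, and the two groups stand trans across the double bond as drawn. The aldehyde group thus stands directly on a reacting atom, and its own carbon and oxygen take no part in the bond changes. The reacting atoms form a ring of six at the transition state, which here is the exo one, with the diene s-cis. The product is `CC[C@@H:5]1[CH2:2][CH:8]=[C:4](F)[CH2:6][C@H:9]1C=O`, a cyclohexene whose ring runs C5, C2, C8, C4, C6, C9. The fluorine stays on C4, now an alkene carbon of the ring, and C8 is the other alkene carbon. C2 and C6 are now ring methylene groups. The ethyl group stays on C5 and the aldehyde group on C9, two adjacent ring carbons, each now a stereocentre, and C6 alone separates C9 from the fluorine-bearing C4. This reaction's class has a card, which rests on 50 reactions of our own computing; each is, as drawn, a Diels-Alder reaction, and has a path that joins its two ends; all of them are computed here along the path that puts the dienophile's carbonyl, cyano or nitro group exo (away from the diene's inner carbons) and places the carbon that bears it 1,3 to the diene's substituted carbon on the new ring, and pair a 2-substituted open-chain diene with an (E)-1,2-disubstituted alkene. A barrier counts from the separated molecules; all energies are electronic, at ωB97M-V/def2-TZVP//B3LYP-D3(BJ)/def2-SVP in the gas phase. The card's median barrier is 19.4 kcal/mol, and eight of ten of its barriers lie between 16.4 kcal/mol and 24.2 kcal/mol. With each member left out in turn, the median of the others misses its barrier by 2.6 kcal/mol on the mean and comes within two kcal/mol for 54% of them. The card's estimate for this reaction, made without it, comes to 19.3 kcal/mol. The barrier from the calculation itself is 21.0 kcal/mol. This barrier lies inside the span in which eight of ten of the card's barriers lie. The estimate is 1.7 kcal/mol too low; this miss is smaller than the card's mean error, 2.6 kcal/mol. At the saddle point, C2-C5 measures 2.07 Å to 2.18 Å in eight of ten of the card's reactions, 2.13 Å by the card's estimate and 2.04 Å in the calculation; C6-C9 measures 2.26 Å to 2.47 Å in eight of ten of the card's reactions, 2.38 Å by the card's estimate and 2.50 Å in the calculation. The saddle point is early, judged by how far the bond changes have come.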